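`FC[C:8](CF)=[O+:3][O-:2].CC[OH:1]>>CC[O:1][C:8](CF)(CF)[O:3][OH:2]`

`FC[C:8](CF)=[O+:3][O-:2].CC(C)[OH:1]>>CC(C)[O:1][C:8](CF)(CF)[O:3][OH:2]`

The two reactions shown share their class: either one, taken from left to right as drawn, is an addition of the O-H bond of a single water or alcohol molecule across a carbonyl oxide, computed in the gas phase. The single change between the two reactions is the group on O1: an ethyl group in the ethyl member, an isopropyl group in the isopropyl member. On the left-hand side of each reaction stand two separate molecules. One is the carbonyl oxide, in which C8 carries two fluoromethyl groups and a double bond to O3; O3 bears a formal positive charge and is joined to O2, which bears a formal negative charge. The other is the alcohol, whose O1 carries H1 and the changed group. On the right-hand side stands one neutral molecule, a hydroperoxide. Its C8 carries O1 and O3 by single bonds, and its O2 carries the former H1. For both members the right-hand side has two bonds that the left-hand side lacks, C8-O1 and O2-H1. The O1-H1 bond is gone, and C8-O3 drops to a single bond. The formal charges on O3 and O2 are gone as well. The changed group sits on O1, an atom whose bonds change, on both sides of each reaction.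

The reaction energies compared are electronic ones, for the gas phase; a difference of 1.0 kcal/mol or less is too close to call; above that, the lower reaction energy is the more negative or less positive one; the four numbers rest on the structures optimised at B3LYP-D3(BJ)/def2-SVP; a reaction energy is, for both members, the difference between the separate, relaxed molecules of the two sides, left-hand side subtracted from right-hand side. At M06-2X/def2-TZVP the ethyl member shows a reaction energy of -53.0 kcal/mol, the isopropyl member one of -51.9 kcal/mol; the two differ by 1.1 kcal/mol, with the ethyl member the lower. The ethyl member has a reaction energy of -50.8 kcal/mol at ωB97M-V/def2-TZVP, the isopropyl member one of -50.2 kcal/mol; the two differ by 0.6 kcal/mol: too close to call. Run the isopropyl member's reaction forwards and the ethyl member's backwards, on paper: the energy of that exchange is the isopropyl member's reaction energy less the ethyl member's. The step from M06-2X/def2-TZVP to ωB97M-V/def2-TZVP changes the reaction energy of the ethyl member by +2.2 kcal/mol and that of the isopropyl member by +1.7 kcal/mol; the difference between the two changes by 0.5 kcal/mol, from +1.1 kcal/mol to +0.6 kcal/mol. In this class, where 156 pairs of 119 reactions are counted, a reaction energy shifts by 1.6 kcal/mol in the median, a difference by 0.2 kcal/mol (sizes only); eight in ten differences change by 0.5 kcal/mol at most; ranking is possible at M06-2X/def2-TZVP for 109 pairs: at ωB97M-V/def2-TZVP the ranking comes out the same in 103, opposite in none, too close to call in 6; this pair is one of the pairs counted for the class. If a pair is a new one of this class, take the difference as it stands at M06-2X/def2-TZVP and use that value at ωB97M-V/def2-TZVP: eight pairs out of ten stay within 0.5 kcal/mol; the lower member stays the lower in 103 of 109 pairs that can be ranked; single reaction energies are shifted at least twice as much, 1.6 kcal/mol against 0.2 kcal/mol in the median; the 0.5 kcal/mol reflects how the differences scatter, not how accurate either level is. For this pair the rule is off by 0.5 kcal/mol, a miss within the 0.5 kcal/mol that covers eight pairs in ten; the ethyl member lies lower at M06-2X/def2-TZVP, while at ωB97M-V/def2-TZVP no lower member can be named.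

How often such an estimate holds was counted on some computed cases of the class; for further cases it may hold less often.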